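The drawing comes before any claim about it: `C(OC)(=O)c1cc2nc(SCCn3ccnc3)n(c2c[c:3]1[Cl:2])C.c1(cc[c:8]([O-:1])cc1)F>>c1(F)cc[c:8](cc1)[O:1][c:3]1cc2n(C)c(SCCn3cncc3)nc2cc1C(OC)=O.[Cl-:2]`. C3 is a ring carbon that bears Cl2. One neighbour of C3 bears the ester group, and the other bears only hydrogen. In the 4-fluorophenoxide, O1 carries the negative charge and is bonded to C8, and fluorine stands opposite C8 in that six-membered ring. The sulfur-linked chain with its imidazole ring bears no label. Between the two sides, C3-O1 forms and C3-Cl2 breaks. The drawing shows an attack of an anion on a halogen-bearing aromatic carbon.

What has to be known before anyone quotes a barrier for this step? Which kind of energy is meant? From which zero is the count made? How far apart do the answers lie? The word barrier covers several numbers for this one saddle point. To begin with, the measure is gas-phase electronic energy, from the isolated molecules, except where stated. The origin of both geometries and energies is a neural network potential named OrbMol v2.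

How high, on those terms, is the saddle point? The calculation returns a 4.1 kcal/mol barrier, in electronic energy, above the separate molecules. The path started from one initial conformer.

Is a bare electronic energy the number to quote, though? A sceptic asks what the vibrations contribute, and how the soft ones are treated. The treatment of low modes after Grimme gives each vibration an entropy between that of a harmonic oscillator and that of a free rotor, closer to the rotor the softer the vibration, while zero-point energy and enthalpy stay harmonic. What does this kind of energy do to the number? Free energy (1 atm, 298 K, Grimme's treatment of low modes) in place of electronic energy raises the barrier measured from the separate molecules by 13.8 kcal/mol. The step then carries a 17.9 kcal/mol barrier, in free energy, above the isolated molecules.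

That leaves the zero. When two partners meet, is there a second place to count from, and how far does it lie from the first? From the partners' complex the electronic barrier is 18.4 kcal/mol higher than from the isolated molecules. The computed number on that footing is a 22.5 kcal/mol barrier, in electronic energy, above the complex of both partners. The free-energy figure for the same saddle point is a 22.8 kcal/mol barrier, in free energy, above the complex of both partners.

What remains is the product side, where C3 carries O1 and Cl2 stands alone as the anion. The step has a reaction energy of -24.3 kcal/mol, in electronic energy, from start to end of the path, with the products still together as one complex (a count from the complex of the reactants, not from the separate molecules). The potential aims to copy ωB97M-V in def2-TZVPD. A fit to DFT on steps of this kind lowered the energy of the saddle point by three tenths of a kcal/mol.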